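`N#Cc1cccc(-[c:4]2[n:3][n:5][n:9](-c3ccccc3)[n:8]2)c1`

Good morning, everyone; keep your eyes on the substituents for a moment. What sits on the reacting atoms? On C4 you find an aryl group, a benzene ring that carries a cyano group meta to the point of attachment, and on N9 you find a plain phenyl group. N3, N5 and N8 carry no substituent at all. Here is the step as drawn: `N#Cc1cccc(-[c:4]2[n:3][n:5][n:9](-c3ccccc3)[n:8]2)c1>>N#Cc1cccc([C:4]#[N+:8][N-:9]c2ccccc2)c1.[N:3]#[N:5]`.

The step drawn here, read from left to right, is a loss of dinitrogen from a 2,5-disubstituted tetrazole to a nitrile imine.

Let us walk round the ring. The reactant holds a five-membered ring of one carbon and four nitrogen atoms. Start at C4 and you pass N3, then N5, then N9 with its phenyl group, then N8, and you are back at C4. Which bonds have to break? Two of them: C4-N3 and N9-N5. What comes away when you cut those two? The pair N3 and N5, already bonded to each other in the ring, leaves as dinitrogen, drawn with a triple bond between N3 and N5.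

And what remains? An open chain: the aryl group on C4, C4 joined to N8 by a triple bond as drawn, N8 joined to N9, and the phenyl group on N9. N8 bears a formal positive charge and N9 a formal negative charge, whereas the reactant is drawn uncharged.

Now count neighbours, as you can do with any drawing. In the reactant C4 has three, N3, N8 and the aryl carbon; in the nitrile imine it has two, N8 and the aryl carbon. N9 goes from three neighbours, N5, N8 and the phenyl carbon, to two, N8 and the phenyl carbon. N3 goes from two neighbours, C4 and N5, to one, N5. The aryl group stays on C4, the phenyl group stays on N9, and the cyano group appears unchanged on both sides. So one molecule stands on the left and two stand on the right.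

A bond's progress is the share made of its change in Wiberg bond order from end to end of the path; the energies, electronic, in the gas phase, at B3LYP-D3(BJ)/def2-SVP, count from the minimum at the reactant end of the path. The barrier comes to 39.6 kcal/mol, the reaction energy to +19.6 kcal/mol. At the saddle point C4-N3 measures 1.80 Å (bond order 0.51) and N9-N5 measures 2.24 Å (bond order 0.27). On the mean the two breaking bonds have come 70% of their way at the saddle point; the 74 steps of its class computed alike show a median of 68%, eight of ten between 67% and 71%: this step lies at the upper edge of that span. These steps split at their median reaction energy, +20.4 kcal/mol: the less uphill half has its saddle points at a median of 68%, the other half at 69%: in this class the two halves do not part clearly; this step is of the less uphill half. Three classes computed alike, in the order of their median reaction energies, each with that median and with the median of how far the bonds have come at its saddle points: a 1,3-dipolar cycloaddition of a nitrile ylide to an alkyne, 46 steps: -91.5 kcal/mol, 16%; a six-electron ring closure of a dienylketene to a cyclohexa-2,4-dienone, 94 steps: -28.2 kcal/mol, 28%; this step's class, 74 steps: +20.4 kcal/mol, 68%.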